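How do I read this ring and the group on it, which bonds change, and how high is the barrier?

Start with what sits on the reacting atoms, and read it off the reaction as drawn: `O=[c:1]1[o:6][c:4](-c2cccc(Cc3ccccc3)c2)[n:2][s:5]1>>O=[C:1]=[O:6].c1ccc(Cc2cccc([C:4]#[N+:2][S-:5])c2)cc1`. As drawn, from left to right, this step is a loss of carbon dioxide from a 1,3,4-oxathiazol-2-one to a nitrile sulfide.

The reactant is built around a five-membered ring of two carbons and three heteroatoms, and it is drawn with no formal charges. Go round that ring by its labels. C1 carries the carbonyl oxygen outside the ring, which has no label, and its two ring neighbours are O6 and S5. The other ring bonds join O6 to C4, C4 to N2, and N2 to S5. Two ring atoms bear a substituent: C1 has that carbonyl oxygen, and C4 has an aryl group. N2, O6 and S5 carry nothing beyond their ring bonds.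

The aryl group on C4 is a benzene ring. At the meta position to its link with C4 stands a methylene group, and this methylene bears a second, unsubstituted phenyl ring. None of these atoms is among the reacting atoms.

Now the bonds. Two bonds break: C4-O6 and S5-C1. These are two separate bonds of the ring, so the ring opens at two places and one molecule gives two. One fragment holds C1, O6 and the carbonyl oxygen. The other holds C4, N2, S5 and the aryl group. C1-O6 rises to a double bond, which gives carbon dioxide, with C1 bearing two double bonds to oxygen. C4-N2 becomes a triple bond, which gives the nitrile sulfide: C4 keeps the aryl group, N2 bears a formal positive charge, and S5 is a terminal atom with a formal negative charge.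

Both barriers count from the reactant at its lowest located minimum, at B3LYP-D3(BJ)/def2-SVP, with geometries and harmonic frequencies of that level, as an ideal gas at 298.15 K and 1 atm; in this class one molecule passes through the saddle point. The Gibbs free energy of activation is the electronic barrier plus the changes in zero-point energy and thermal enthalpy, plus the entropy term, which is minus the temperature times the change in entropy. 33.5 kcal/mol in electronic energy, 29.9 kcal/mol in free energy: a correction of -3.6 kcal/mol. One molecule keeps its translation and nearly all its rotation: the entropy term alone comes to -2.1 kcal/mol. 197 reactions counted for the class: a median correction of -3.4 kcal/mol, four in five between -4.0 kcal/mol and -2.9 kcal/mol; here it lies inside that range. Taking 3.4 kcal/mol off the electronic barrier of each of these reactions gave the one in free energy to within 0.6 kcal/mol in at least four cases in five: the margin to keep. Here: 30.1 kcal/mol with the median correction, 29.9 kcal/mol by the calculation: 0.2 kcal/mol apart, inside the margin. With the geometries unchanged, a better level, ωB97M-V/def2-TZVP, gives this step an electronic barrier of 41.0 kcal/mol.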